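How high is the barrier of this step, and how far does that number differ from one level of theory to the next?

Let us take it slowly and start with the drawing: `C/[N:2]=[CH:6]/[O:4][c:9]1ncc(C2CCCC2)cn1>>C[N:2]([CH:6]=[O:4])[c:9]1ncc(C2CCCC2)cn1`. On the left, N2 carries a methyl group and has a double bond to C6. C6 carries one hydrogen and is joined to O4. O4 in turn sits on C9, a carbon of a six-membered ring that holds two ring nitrogens, one on each side of C9. A cyclopentyl group stands on the ring carbon across from C9, well away from the atoms that react. On the right, N2 carries the methyl group, C6 and C9, and C6 is now a formyl carbon. Reading the two sides against each other, C9-N2 forms and C9-O4 breaks. O4-C6 rises to a double bond, and C6-N2 drops to a single bond. The ring has therefore moved from O4 to N2.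

The step drawn here, read from left to right, is a Chapman rearrangement.

The saddle point and the minima on both sides were optimised at B3LYP-D3(BJ)/def2-SVP, and every other level is a single point on those geometries. That leaves three questions. How high does the saddle point lie? What do the other levels give for it? And how far does each of them stand from the level of the geometries?

Before any energy, one convention: unless the sentence names something else, read every energy as electronic energy at B3LYP-D3(BJ)/def2-SVP in the gas phase and every barrier as measured from the reactant at its lowest located minimum.

For the climb to the saddle point, the calculation finds a barrier of 35.3 kcal/mol above the reactant at its lowest located minimum, in electronic energy at B3LYP-D3(BJ)/def2-SVP in the gas phase. With the dispersion term taken away, the same geometries give a barrier of 35.8 kcal/mol above the reactant at its lowest located minimum, in electronic energy at B3LYP/def2-SVP//B3LYP-D3(BJ)/def2-SVP in the gas phase. Then the basis set changes, and the entry is a barrier of 36.1 kcal/mol above the reactant at its lowest located minimum, in electronic energy at B3LYP-D3(BJ)/def2-TZVP//B3LYP-D3(BJ)/def2-SVP in the gas phase. A second functional on that basis set comes next, with a barrier of 39.2 kcal/mol above the reactant at its lowest located minimum, in electronic energy at M06-2X/def2-TZVP//B3LYP-D3(BJ)/def2-SVP in the gas phase. Back on the original basis set, a third functional has a barrier of 35.8 kcal/mol above the reactant at its lowest located minimum, in electronic energy at ωB97X-D/def2-SVP//B3LYP-D3(BJ)/def2-SVP in the gas phase.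

Now the reaction energies, in the same order. The step from left to right has a reaction energy that comes to -28.0 kcal/mol between the reactant and the product, each at its lowest located minimum, in electronic energy at B3LYP-D3(BJ)/def2-SVP in the gas phase. With the dispersion term taken away, the entry is a reaction energy that comes to -26.6 kcal/mol between the reactant and the product, each at its lowest located minimum, in electronic energy at B3LYP/def2-SVP//B3LYP-D3(BJ)/def2-SVP in the gas phase. The change of basis set gives a reaction energy that comes to -25.1 kcal/mol between the reactant and the product, each at its lowest located minimum, in electronic energy at B3LYP-D3(BJ)/def2-TZVP//B3LYP-D3(BJ)/def2-SVP in the gas phase. The second functional has a reaction energy that comes to -23.9 kcal/mol between the reactant and the product, each at its lowest located minimum, in electronic energy at M06-2X/def2-TZVP//B3LYP-D3(BJ)/def2-SVP in the gas phase. The third has a reaction energy that comes to -28.7 kcal/mol between the reactant and the product, each at its lowest located minimum, in electronic energy at ωB97X-D/def2-SVP//B3LYP-D3(BJ)/def2-SVP in the gas phase.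

That leaves the last question, the distance of each barrier from the level of the geometries. Take the dispersion term on its own: at B3LYP-D3(BJ)/def2-SVP, in electronic energy, the D3(BJ) dispersion term moves the barrier, counted from the reactant at its lowest located minimum, by 0.5 kcal/mol: the two values count as about the same. For the basis set, going from B3LYP-D3(BJ)/def2-SVP to B3LYP-D3(BJ)/def2-TZVP//B3LYP-D3(BJ)/def2-SVP, in electronic energy in the gas phase, moves the barrier, counted from the reactant at its lowest located minimum, by 0.8 kcal/mol: the two values count as about the same. For the second functional with its basis set, going from B3LYP-D3(BJ)/def2-SVP to M06-2X/def2-TZVP//B3LYP-D3(BJ)/def2-SVP, in electronic energy in the gas phase, raises the barrier, counted from the reactant at its lowest located minimum, by 3.9 kcal/mol. And for the third functional, going from B3LYP-D3(BJ)/def2-SVP to ωB97X-D/def2-SVP//B3LYP-D3(BJ)/def2-SVP, in electronic energy in the gas phase, moves the barrier, counted from the reactant at its lowest located minimum, by 0.5 kcal/mol: the two values count as about the same.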